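The same two molecules stand at the start of both paths. One is `C[C:1]#[N+:2][S-:6]`, with a formal positive charge on N2 and a formal negative charge on S6. The other is the ketone `C1C[C:4](=[O:5])C1`, whose carbonyl group C4-O5 belongs to a four-membered ring. The atoms that react are the same four on both paths: C1 and S6 at the two ends of the dipole, C4 and O5 of the carbonyl group. What differs is the pairing.

One way round, C1-C4 and S6-O5 form: `C[C:1]#[N+:2][S-:6].C1C[C:4](=[O:5])C1>>C[C:1]1=[N:2][S:6][O:5][C:4]12CCC2`. The carbon to dipole carbon path: this way round is one of two ways in which these two partners could add; calculation alone does not settle which way such partners take in an experiment. The other way round, on the carbon to dipole sulfur path, C1-O5 and S6-C4 form: `C[C:1]#[N+:2][S-:6].C1C[C:4](=[O:5])C1>>C[C:1]1=[N:2][S:6][C:4]2(CCC2)[O:5]1`. Each product is drawn with a new five-membered ring that shares one atom with the four-membered ring. Read around the new ring, one product runs C1, N2, S6, O5, C4 and the other runs C1, N2, S6, C4, O5. The two differ in which carbonyl atom stands next to S6 and which next to C1. In both, as drawn, C4-O5 drops to a single bond and C1-N2 goes from a triple to a double bond. The methyl group stays on C1 throughout.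

Three questions are open. How far has each pairing come at its transition state? How high is each barrier? And what in the two transition states goes with the gap between the barriers?

The transition states come next, and the charges are IAO charges and the bond orders are of Wiberg's kind, in the IAO basis, at B3LYP-D3(BJ)/def2-SVP. How far have the forming bonds come at each, and how evenly? The two forming bonds have made 37% of their change in bond order on average at the transition state of the carbon to dipole carbon path, and the optimised structure has a synchronicity of 0.81 at the transition state of the carbon to dipole carbon path. On the other side of the fork, the two forming bonds have made 35% of their change in bond order on average at the transition state of the carbon to dipole sulfur path, with a synchronicity of 0.88 at the transition state of the carbon to dipole sulfur path. In the calculation, the transition state is early in both paths.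

How high are the two barriers? The level here is ωB97M-V/def2-TZVP//B3LYP-D3(BJ)/def2-SVP in the gas phase and the kind of energy electronic energy, save where another is named; a barrier is measured from the separated molecules. Going from the carbon to dipole sulfur path to the carbon to dipole carbon path raises the barrier in electronic energy above the separated molecules at ωB97M-V/def2-TZVP//B3LYP-D3(BJ)/def2-SVP in the gas phase by 16.5 kcal/mol, from 6.4 kcal/mol to 22.9 kcal/mol. On these figures, the carbon to dipole sulfur path is favoured over the carbon to dipole carbon path, of the paths computed.

And the barriers at the level of the geometries? The barrier in electronic energy above the separated molecules at B3LYP-D3(BJ)/def2-SVP in the gas phase on the carbon to dipole carbon path, 17.5 kcal/mol, is higher than that on the carbon to dipole sulfur path, 4.5 kcal/mol. What of the two products? The reaction energy in electronic energy between the separate, relaxed molecules of the two sides at ωB97M-V/def2-TZVP//B3LYP-D3(BJ)/def2-SVP in the gas phase on the carbon to dipole sulfur path, -37.8 kcal/mol, is lower than that on the carbon to dipole carbon path, -22.4 kcal/mol.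

Now the charges, atom by atom, beginning with the carbon end of the dipole: the charge on C1 at the transition state of the carbon to dipole carbon path, 0.11 e, is more negative than that at the transition state of the carbon to dipole sulfur path, 0.26 e. The carbonyl group carries 0.28 e on C4 at the transition state of the carbon to dipole carbon path and -0.44 e on O5. On the other path it carries 0.31 e on C4 at the transition state of the carbon to dipole sulfur path and -0.43 e on O5. The sulfur end of the dipole remains: the charge on S6 at the transition state of the carbon to dipole sulfur path, -0.04 e, is more negative than that at the transition state of the carbon to dipole carbon path, 0.22 e. Does the charge on S6 at the transition state go along with the barrier in this pair?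

In this pair the lower barrier in electronic energy above the separated molecules at ωB97M-V/def2-TZVP//B3LYP-D3(BJ)/def2-SVP in the gas phase goes with the more negative charge on S6 at the transition state.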